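What can be trusted from the drawing alone, and what has to be computed? The step as drawn: `Oc1cc(ccc1OC)[C@@H]1[C@H](c2cc(O)c(OC)cc2)[C@@H](c2[c:4]c(OC[CH:9]=[CH2:3])cc(c2)O)[C@H]1c1cc(O)cc(c1)O>>COc1c(O)cc([C@@H]2[C@@H](c3[c:4]4c(OC[C@H:9]4[CH2:3])cc(O)c3)[C@H]([C@@H]2c2cc(c(OC)cc2)O)c2cc(O)cc(c2)O)cc1`. C4 is a ring carbon of an aryl group; it bears the radical and carries no hydrogen. One neighbour of C4 bears a four-membered carbon ring, which has three other aryl groups on it. The other neighbour of C4 bears the ether oxygen of the allyl group. From that oxygen a methylene group runs to C9, and C9 is doubly bonded to the terminal carbon C3. What happens here is a closure of a five-membered ring by an aryl radical at an allyl group. C9-C4 forms, and C3-C9 falls to a single bond. No bond is drawn as breaking. The drawing names C9, the carbon joined to the methylene group, as the partner of C4, and C3 bears the radical in the product.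

None of this gives a distance or an energy. How far apart are C9 and C4 at the transition state? The computed saddle point has C9-C4 measuring 2.29 Å at the transition state, against a C9-C4 distance of 1.53 Å in the path's last minimum. And what of the double bond, how far has it stretched there? For C3-C9 the structures give C3-C9 of length 1.32 Å at the start of the path, a C3-C9 distance of 1.35 Å at the saddle point and a C3-C9 distance of 1.48 Å at the product end of the path.

Two questions remain: how large is the barrier, and where does the step finish? For both answers, barriers count from the minimum on the reactant side, as gas-phase electronic energy. Behind the structures and energies stands OrbMol v2, a neural network potential. The step has a barrier of 2.9 kcal/mol. For the step as a whole the computation gives a -31.1 kcal/mol reaction energy, between the minima at either end. The path was followed from a single starting conformer. The potential stands in for ωB97M-V with def2-TZVPD.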